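Trust the drawing and nothing else for the moment. On one side stands `Fc1ccccc1[C:8]#[CH:2]`: the triple bond C8-C2 has a hydrogen on C2, and on C8 a benzene ring that carries fluorine on the ring carbon next to the point of attachment. On the other side stands `[N-:7]=[N+:4]=[O:1]`, a chain of three atoms with O1 at one end, N7 at the other and N4 in the middle; N4 bears the formal plus charge and N7 the formal minus charge. The fluorine-bearing ring thus sits on C8, and only hydrogen sits on C2. The reaction as drawn is `[N-:7]=[N+:4]=[O:1].Fc1ccccc1[C:8]#[CH:2]>>Fc1ccccc1-[c:8]1[o:1][n:4][n:7][cH:2]1`. The step drawn here, read from left to right, is a 1,3-dipolar cycloaddition of nitrous oxide to an alkyne.

Read the drawing closely. O1-C8 forms and N7-C2 forms, so O1 ends up on the carbon with the ring and N7 on the carbon with the hydrogen. The chain O1, N4, N7 stays joined in `Fc1ccccc1-[c:8]1[cH:2][n:7][n:4][o:1]1`, and C8 stays joined to C2, so a ring closes. That drawn ring has five atoms. The drawing gives neither the timing nor the height, and each has to be asked about in turn.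

Now to the timing. By bond order is meant the Wiberg bond order in the IAO basis, by charge the IAO charge. Do N7-C2 and O1-C8 change together, or one after the other? Along the path N7-C2 changes before O1-C8. At what point of the stretch does each bond reach the middle of its change? N7-C2 has made half of its change by 42% of the stretch of the path in which the bonds change, and O1-C8 has made half of its change by 63% of that stretch. The path has a single stage.

Where, then, is the transition state? The transition state lies at 30% of the stretch of the path in which the bonds change. Does a position like that count as early? Early or late is judged here by the bond orders: on average the two forming bonds have come 26% of their way at the transition state (early under 40%, late over 60%), which makes it early; the place on the way, in per cent of the stretch, is a second measure. Here the level is B3LYP-D3(BJ)/def2-SVP in the gas phase, energies are told in electronic energy and a barrier is measured from the complex of the two partners, save where something else is named. And how high is that saddle point? Its height comes out as a 27.7 kcal/mol barrier in electronic energy above the complex of the two partners at B3LYP-D3(BJ)/def2-SVP in the gas phase; beside it stands a 32.4 kcal/mol barrier in electronic energy above the complex of the two partners at ωB97M-V/def2-TZVP//B3LYP-D3(BJ)/def2-SVP in the gas phase.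

Take N7 and C2, then O1 and C8: how close do they stand once the saddle point lies behind? The point at 48% of the stretch of the path in which the bonds change has an electronic energy at B3LYP-D3(BJ)/def2-SVP in the gas phase of 20.9 kcal/mol above the complex of the two partners, with 2.10 Å for O1-C8 (bond order 0.42), 1.71 Å for N7-C2 (0.76). And what do the same two pairs of atoms show towards the close of the stretch? The point at 97% of that stretch has an energy of -29.5 kcal/mol, with 1.44 Å for O1-C8 (bond order 1.05), 1.39 Å for N7-C2 (1.23). From the point at 97% of that stretch the energy has 9.6 kcal/mol yet to fall to the minimum at the product end of the path. The calculation gives a reaction energy of -39.1 kcal/mol in electronic energy between the minima at the two ends of the path at B3LYP-D3(BJ)/def2-SVP in the gas phase.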